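Which of the two new bonds, the carbon-carbon one or the nitrogen-nitrogen one, has come further by the time the saddle point is reached?

The step as drawn is `O=C1CC[N+:1](=[CH2:9])[N-:8]1.COC(=O)C[N:4]=[CH2:5]>>COC(=O)C[N:4]1[N:8]2C(=O)CC[N:1]2[CH2:9][CH2:5]1`. The step drawn here, read from left to right, is a 1,3-dipolar cycloaddition of an azomethine imine to an imine. This way round is one of two ways in which these two partners could add; calculation alone does not settle which way such partners take in an experiment. Partner A is `[CH2:9]=[N+:1]1CCC(=O)[N-:8]1`, which bears N1, N8 and C9, and partner B is `[CH2:5]=[N:4]CC(=O)OC`, which bears N4 and C5.

Start with the drawing. In partner A, C9 is a methylene end double-bonded to N1, which carries the formal positive charge, and N8 carries the formal negative charge. The ring of partner A also holds a carbonyl group, bonded directly to N8. In partner B, C5 is a methylene end double-bonded to N4, and N4 bears a side chain that runs through one methylene group to the ester group. Two bonds form: C9-C5 and N8-N4. C9-N1 drops to a single bond, and C5-N4 drops to a single bond. The product has a new ring running through N1, N8, N4, C5 and C9.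

How long are the new bonds at the saddle point? The optimised structure has lengths of 1.95 Å for C9-C5 and 2.26 Å for N8-N4 at the transition state. How far has each one come? By bond order is meant the Wiberg bond order in the IAO basis, by charge the IAO charge, at B3LYP-D3(BJ)/def2-SVP. On that measure the structure has C9-C5 with a bond order of 0.53 at the transition state and N8-N4 with a bond order of 0.27. The old carbon-nitrogen bonds stand at C9-N1 with a bond order of 1.27 and C5-N4 with a bond order of 1.47. At the transition state, N8-N4 is less advanced than C9-C5. In terms of progress, C9-C5 stands at 54% of its change in bond order at the transition state, while N8-N4 stands at 27% of its change in bond order. Along the path the bonds change in one stage, with a synchronicity of 0.67 at the transition state. Where does this structure lie between the two ends? The transition state is central.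

Which partner gives electrons on the way there? Partner A has given up 0.11 e of charge at the transition state, and partner B has taken up 0.11 e of charge at the transition state. Do the frontier orbitals single out one direction? The gap from the HOMO of partner A to the LUMO of partner B at B3LYP-D3(BJ)/def2-SVP, 5.6 eV, and the gap from the HOMO of partner B to the LUMO of partner A at B3LYP-D3(BJ)/def2-SVP, 5.4 eV, are about the same.

How high is the climb? Unless something else is named, barriers are counted from the complex of the two partners and given in electronic energy, in the gas phase, at ωB97M-V/def2-TZVP//B3LYP-D3(BJ)/def2-SVP. The calculation gives a barrier of 23.3 kcal/mol in electronic energy above the complex of the two partners at ωB97M-V/def2-TZVP//B3LYP-D3(BJ)/def2-SVP in the gas phase.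

What does it cost to bend each partner into its shape at the saddle point? The electronic distortion energy of partner B at B3LYP-D3(BJ)/def2-SVP in the gas phase, 12.3 kcal/mol, is smaller than that of partner A, 18.0 kcal/mol.

Where does the step end? The path closes with a reaction energy of -7.1 kcal/mol in electronic energy between the minima at the two ends of the path at ωB97M-V/def2-TZVP//B3LYP-D3(BJ)/def2-SVP in the gas phase.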